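In `CC(C)[C:7]#[N+:3][CH-:1][C:5](C#N)=[CH2:4]>>CC(C)[C:7]1=[N:3][CH:1]=[C:5](C#N)[CH2:4]1`, how far has the new bond C7-C4 come by the time the molecule stands at the top of its climb?

As drawn, from left to right, this step is a 1,5-electrocyclisation of a C-vinyl nitrile ylide.

Start with the left side. The chain carries an isopropyl group on C7, and C7 is joined to N3 by a triple bond. N3 bears the formal plus charge and its neighbour C1 the formal minus charge. C1 is joined to C5, which holds a cyano group and is double-bonded to the methylene end, C4. On the right side, C7, N3, C1, C5 and C4 make a five-membered ring, and the formal charges are gone. One bond forms: C7-C4 closes the ring. The drawn bonds around it shift as well: C7-N3 is triple on the left and double on the right, C5-C4 drops to a single bond, and C1-C5 rises to a double bond. C1-N3 is drawn single on both sides. The isopropyl group stands on C7, one end of the new bond, and the cyano group stands on C5, the atom next to the other end.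

That leaves plain questions. How close are the two ends at the transition state? How far have the other bonds shifted by then? Do the two carbons of the new bond change in charge? Where on the way to the ring does the saddle point lie, how high is it, and where does the step end?

For what comes next, the charges are IAO charges and the bond orders are of Wiberg's kind, in the IAO basis, at B3LYP-D3(BJ)/def2-SVP.

At the transition state the calculation has C7-C4 measuring 2.45 Å at the transition state, against C7-C4 measuring 1.51 Å at the product end of the path. C7-C4 has covered 24% of the way to its product bond order at the transition state. The same structure shows C7-C4 with a bond order of 0.32. Along the chain, the optimised structure has C1-C5 with a bond order of 1.28 and C5-C4 with a bond order of 1.50. Around N3, it has C7-N3 with a bond order of 1.95 and C1-N3 with a bond order of 1.39.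

Now the two carbons of the new bond. One end carries a charge of 0.00 e on C7 at the reactant end of the path, beside a charge of 0.08 e on C7 at the transition state. The other end carries a charge of -0.29 e on C4 at the reactant end of the path, beside a charge of -0.32 e on C4 at the transition state.

The structure at the top has a single imaginary frequency of 394i cm-1. The saddle point is early, and the path runs in one stage.

Now to the height of the climb: what follows is electronic energy at ωB97X-D/def2-SVP on geometries from B3LYP-D3(BJ)/def2-SVP in the gas phase, with each barrier counted from the minimum at the reactant end of the path, wherever nothing else is named. The ring closure faces an 11.2 kcal/mol barrier at ωB97X-D/def2-SVP//B3LYP-D3(BJ)/def2-SVP in the gas phase, in electronic energy, above the minimum at the reactant end of the path. The step ends with a reaction energy of -51.6 kcal/mol at ωB97X-D/def2-SVP//B3LYP-D3(BJ)/def2-SVP in the gas phase, in electronic energy, between the minima at the two ends of the path.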